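In `C[C:9]#[N+:4][O-:7].CC[C:2]#[C:5]C(=O)OC>>CC[c:2]1[o:7][n:4][c:9](C)[c:5]1C(=O)OC`, two bonds have to be made, C9-C5 and O7-C2, while the triple bonds C9-N4 and C5-C2 are the ones that give way, each remaining as a bond of the new ring. As drawn, from left to right, this step is a 1,3-dipolar cycloaddition of a nitrile oxide to an alkyne. One molecule, `C[C:9]#[N+:4][O-:7]`, is a chain of four heavy atoms: a methyl group on C9, C9 joined by a triple bond to N4, and N4 joined by a single bond to O7. N4 carries the formal positive charge and O7 the formal negative charge, and the two ends of the reacting unit are C9 and O7. The other molecule, `CC[C:2]#[C:5]C(=O)OC`, is an alkyne with C2 and C5 as its triple-bonded carbons. Its two ends differ: C2 bears an ethyl group, and C5 bears a methyl ester group, attached through its carbonyl carbon. Of the two ways of pairing the ends, the reaction as drawn takes the one that joins C9 to the ester-bearing C5 and O7 to the ethyl-bearing C2. N4 and O7 remain bonded to each other throughout. At the saddle point, the reacting atoms C9, N4, O7, C2 and C5 form a ring of five atoms. The product, `CC[c:2]1[o:7][n:4][c:9](C)[c:5]1C(=O)OC`, is an isoxazole: its new five-membered ring holds O7 and N4 side by side, C2 now bears the ethyl group and O7, C5 the ester group, and C9 the methyl group and N4, and the formal charges of the reactant are gone. Electronic energies in the gas phase, barriers from the separated molecules; both levels on geometries from B3LYP-D3(BJ)/def2-SVP. 7.4 kcal/mol at B3LYP-D3(BJ)/def2-SVP, 11.1 kcal/mol at ωB97M-V/def2-TZVP: this step's barrier moves by +3.7 kcal/mol between the two. Over 107 steps of the class, computed alike, that change has a median of +4.4 kcal/mol; its middle eight tenths run from +3.4 kcal/mol to +6.1 kcal/mol: this step lies inside that span. A next step of this class computed alike: its barrier at B3LYP-D3(BJ)/def2-SVP plus the class's median, give or take 1.7 kcal/mol, is what to expect at ωB97M-V/def2-TZVP: it held in eight of ten or more of these steps. Tried on this step: 11.8 kcal/mol expected, 11.1 kcal/mol found at ωB97M-V/def2-TZVP: off by 0.7 kcal/mol, inside the allowance.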